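Bonds to make in `O=[C:8]=[CH:7]F.CCO[CH:3]=[CH2:4]>>CCO[C@@H:3]1[C:8](=O)[C@@H:7](F)[CH2:4]1`: C7-C4 and C8-C3; none breaks outright as drawn, while C7-C8 drops to a single bond and C3-C4 drops to a single bond. The step drawn here, read from left to right, is a [2+2] cycloaddition of a ketene with an alkene to a cyclobutanone. On the left stand two molecules. `O=[C:8]=[CH:7]F` is fluoroketene, with C8 as the central carbon of the ketene and C7 as its end carbon, carrying the fluorine and one hydrogen. `CCO[CH:3]=[CH2:4]` is ethyl vinyl ether: the ethoxy group stands on C3, and C4 is the methylene end of the alkene. On the right stands one molecule, the cyclobutanone `CCO[C@@H:3]1[C:8](=O)[C@@H:7](F)[CH2:4]1`. In it the ketone carbon C8 lies between C3 and C7, and the methylene C4 closes the ring between C7 and C3. C3 and C7 are both stereocentres in the drawing, and the drawing specifies the configuration at each. Geometries, harmonic frequencies and energies are all computed at B3LYP-D3(BJ)/def2-SVP in the gas phase; in this class two molecules become one; each reaction energy is the difference between the separate, relaxed molecules of the two sides: what the product side has, less what the reactant side has; free energies are for ideal gases at 298.15 K, each species at 1 atm. A correction of +15.8 kcal/mol leads from this step's reaction energy of -34.4 kcal/mol in electronic energy to -18.6 kcal/mol in free energy. +13.1 kcal/mol is the entropy term by itself: two freely moving molecules have become one, which trades translation and rotation for vibration; the rest of the correction, +2.7 kcal/mol, is zero-point energy and thermal enthalpy. Over 22,021 computed steps of every class in which two molecules become one (up to 28 non-hydrogen atoms), the corrections centre on a median of +18.1 kcal/mol, with four in five between +16.1 kcal/mol and +19.7 kcal/mol; without a class to go by, the estimate is the electronic reaction energy plus 18.1 kcal/mol, give or take 2.0 kcal/mol. The margin is too narrow for some kinds of joining, though, whose correction is only about 15 kcal/mol. For the 85 steps counted in this class alone the correction has a median of +17.1 kcal/mol and spans +16.0 kcal/mol to +18.3 kcal/mol in four cases of five; this step's own correction lies under that range. The reaction energy in free energy of a further step of this class is estimated by its electronic reaction energy plus 17.1 kcal/mol, the margin being 1.2 kcal/mol, as far as that range reaches from the median; neither margin says how accurate a reaction energy is at this level: each measures the spread of the correction. For this step the coarser estimate is -16.3 kcal/mol, the computed value -18.6 kcal/mol: 2.3 kcal/mol away, outside the coarser rule's margin of 2.0 kcal/mol. By the class's rule the estimate is -34.4 kcal/mol plus 17.1 kcal/mol, or -17.3 kcal/mol: a gap of 1.3 kcal/mol to the computed -18.6 kcal/mol, outside that rule's margin of 1.2 kcal/mol; here the class's rule comes nearer.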